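`C[C:5](=O)[O:8]/[CH:2]=[CH:7]\[CH:6]=[N:3]\C(F)(F)F`

Both reactions share one frame. An acetyl group sits on O8, and O8 sits on C2. A chain of C2, C7 and C6 runs on to the imine nitrogen N3. I write the two reactions down side by side.

Trifluoromethyl member: `C[C:5](=O)[O:8]/[CH:2]=[CH:7]\[CH:6]=[N:3]\C(F)(F)F>>C[C:5](=O)[N:3](C(F)(F)F)/[CH:6]=[CH:7]\[CH:2]=[O:8]`

3-chlorophenyl member: `C[C:5](=O)[O:8]/[CH:2]=[CH:7]\[CH:6]=[N:3]\c1cccc(Cl)c1>>C[C:5](=O)[N:3](c1cccc(Cl)c1)/[CH:6]=[CH:7]\[CH:2]=[O:8]`

I read the same changes in both. The carbonyl carbon C5 moves from O8 to N3. N3-C5 forms and O8-C5 breaks. Along the chain, C2-O8 rises to a double bond, C7-C2 drops to a single bond, C6-C7 rises to a double bond and N3-C6 drops to a single bond. One end of the product is an amide at N3. The other end is an aldehyde at C2.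

Now the one difference. It is the group on N3: trifluoromethyl in one member, 3-chlorophenyl in the other. That group stands directly on a reacting atom, an atom that gains a bond. I note what is open. How high is each barrier? What happens at N3 in each transition state? How evenly do the bonds change? Where does each reaction end?

Barriers come first. What follows is electronic energy at ωB97M-V/def2-TZVP on geometries from B3LYP-D3(BJ)/def2-SVP in the gas phase wherever nothing else is named, with each barrier counted from the reactant at its lowest located minimum. In the calculation, from the 3-chlorophenyl member to the trifluoromethyl member the barrier in electronic energy above the reactant at its lowest located minimum at ωB97M-V/def2-TZVP//B3LYP-D3(BJ)/def2-SVP in the gas phase goes up by 4.2 kcal/mol, from 16.2 kcal/mol to 20.4 kcal/mol.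

Now I go to the two transition states. Charges are IAO charges and bond orders are Wiberg bond orders in the IAO basis, at B3LYP-D3(BJ)/def2-SVP. The group sits on N3, and I start with N3-C5, the bond that this atom gains. Then I take O8-C5, the bond that C5 gives up. What share of its change has each bond made in each member? The two members are about the same in the mean share of their change in bond order that the two forming and breaking bonds have made, the charge on O8 and the charge on C5, all at the transition state.

I stay at N3, the atom that carries the group. What charge does it hold? The charge on N3 at the transition state of the 3-chlorophenyl member, -0.18 e, is more positive than that at the transition state of the trifluoromethyl member, -0.29 e.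

Next, the evenness of the bond changes. How does it compare across the pair? The synchronicity at the transition state of the 3-chlorophenyl member, 0.88, is smaller than that at the transition state of the trifluoromethyl member, 0.95.

Where does each saddle point stand on its path? The transition state is central in both members.

Now the far end of each reaction, the amide set against its starting imine. The reaction energy in electronic energy between the separate, relaxed molecules of the two sides at ωB97M-V/def2-TZVP//B3LYP-D3(BJ)/def2-SVP in the gas phase for the 3-chlorophenyl member, -0.6 kcal/mol, is lower than that for the trifluoromethyl member, 6.2 kcal/mol.

One last look at the two barriers. The barrier in electronic energy above the reactant at its lowest located minimum at B3LYP-D3(BJ)/def2-SVP in the gas phase for the 3-chlorophenyl member, 13.4 kcal/mol, is lower than that for the trifluoromethyl member, 15.9 kcal/mol.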